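The problem: in `C[C:9](=O)[C:3](C)(C)/[C:4](N)=[CH:1]/C>>C[C:9](=O)[C@@H:1](C)[C:4](N)=[C:3](C)C` an acetyl group changes its place on a three-carbon skeleton within one molecule. How high is the barrier, and how long are the breaking C9-C3 bond and the forming C1-C9 bond at the transition state? On the convention of the answer: what follows is electronic energy at B3LYP-D3/TZVP in the gas phase wherever nothing else is named, with each barrier counted from the reactant as the data set optimised it on its own. The RGD1 data set reports no path followed from this saddle point at a DFT level; it assigned the saddle point to this reaction with a trained classifier; the energies, at B3LYP-D3/TZVP, are the set's own, and the bond orders and charges are ours, at B3LYP-D3(BJ)/def2-SVP on the set's geometries. The data set lists this step in the opposite direction: the side told here as the reactant is the one that it lists as the product, and the barrier told here is counted from the data set's own energies of the saddle point and of that side.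

Which bonds change? In the reactant `C/[CH:1]=[C:4](\N)[C:3](C)(C)[C:9](C)=O` the carbonyl carbon C9 is bonded to C3, a carbon that also bears two methyl groups and is bonded to C4. C4 carries the amino group and is drawn with a double bond to C1, which bears a methyl group and one hydrogen. In the product `C[C:9](=O)[C@@H:1](C)[C:4](N)=[C:3](C)C` C9 is bonded to C1, and the double bond is drawn between C4 and C3. So C9-C3 breaks and C1-C9 forms. C1-C4 drops to a single bond, and C4-C3 rises to a double bond.

What kind of transition state does this ask for? The reacting atoms C9, C3, C4 and C1 form a ring of four atoms, with C9 bound to both ends of the three-carbon unit.

What would one expect for the barrier from the structures alone? The forecaster reasoned that the amino group on C4 should make C1 nucleophilic toward the carbonyl carbon C9. It reasoned that the nitrogen lone pair could support positive character growing at C4. The forecaster thought that turning the quaternary C3 into an alkene carbon should help as well. Against this, the forecaster argued that a shift through a four-membered ring should be geometrically costly. It concluded that the barrier should be lowered by these helpers but should stay outside the easy range.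

The calculation gives a barrier of 49.2 kcal/mol in electronic energy at B3LYP-D3/TZVP in the gas phase (above the reactant as the data set optimised it on its own). On the height of the barrier: the blind forecast of 30.0 kcal/mol for the barrier in electronic energy at B3LYP-D3/TZVP in the gas phase (above the reactant as the data set optimised it on its own) lies 19.2 kcal/mol under the calculated value.

What would one expect for the two distances? The forecaster expected the product to lie well below the reactant. From that pull the forecaster inferred an early transition state, in which the breaking bond should be stretched but still shorter than the forming contact.

How do the two sides stand in energy? The calculation gives a -0.3 kcal/mol reaction energy in electronic energy at B3LYP-D3/TZVP in the gas phase (between the molecules of the two sides, each as the data set optimised it on its own). For the way back it gives a reverse barrier of 49.6 kcal/mol in electronic energy at B3LYP-D3/TZVP in the gas phase (above the product as the data set optimised it on its own). At this level the product lies closer in energy to the reactant than the forecaster expected.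

How long are the two bonds to C9 at the saddle point? The calculation finds 1.85 Å for C9-C3 and 1.82 Å for C1-C9 at the transition state. On the breaking bond: the forecast of 2.10 Å for C9-C3 is 0.25 Å longer than the calculated value. On the forming bond: the forecast of 2.30 Å for C1-C9 is 0.48 Å longer than the calculated value.

How far has each bond changed there? A word on the measures used: charges are IAO charges and bond orders are Wiberg bond orders in the IAO basis, at B3LYP-D3(BJ)/def2-SVP on the data set's geometries. The calculation shows C9-C3 with a bond order of 0.58 at the transition state and C1-C9 with a bond order of 0.60. On the share of each change: C9-C3 stands at 39% of its change in bond order, and C1-C9 stands at 63% of its change in bond order. On the position of the saddle point: the transition state is central.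

What has become of the skeleton's own two bonds? The calculation gives C1-C4 with a bond order of 1.14 at the transition state and C4-C3 with a bond order of 1.11.

The answer: a barrier of 49.2 kcal/mol in electronic energy at B3LYP-D3/TZVP in the gas phase (above the reactant as the data set optimised it on its own); C9-C3 at 1.85 Å and C1-C9 at 1.82 Å at the transition state.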